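We start at the board with what hangs on the ring: `CO[C@:5]1(C2OCCO2)[CH:9]=[CH:2][C:7]1=O>>CO/[C:5](C1OCCO1)=[CH:9]/[CH:2]=[C:7]=O`. On the left we have a four-membered ring that holds a ketone. C5 is the saturated ring carbon, and it carries a methoxy group and the acetal carbon of a dioxolane ring. C7 is the carbonyl carbon beside it, while C2 and C9 are the two alkene carbons, each with one hydrogen. Reading across to the right, C7-C5 breaks, C7-C2 rises to a double bond, C9-C5 rises to a double bond and C2-C9 drops to a single bond. As drawn, from left to right, this step is an electrocyclic ring opening of a cyclobutenone to a vinylketene.

How hard should this be? The forecaster reasoned that the methoxy group on C5 would rotate outward and mix its lone pair with the breaking bond. That motion should ease the opening. The forecaster judged that the ring carbonyl would assist as well. The acetal group would go inward at a mild cost.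

And the balance of the step? The forecaster reasoned that leaving the four-membered ring would release energy. Making a ketene and losing the conjugated enone should cancel part of that release. The conjugated product should help somewhat. The methoxy group should then leave the opening uphill in electronic energy.

We fix our convention here: energies are given in electronic energy at ωB97M-V/def2-TZVP//B3LYP-D3(BJ)/def2-SVP in the gas phase, unless something else is named, and a barrier is counted from the reactant at its lowest located minimum. The calculation gives a barrier of 27.3 kcal/mol in electronic energy above the reactant at its lowest located minimum at ωB97M-V/def2-TZVP//B3LYP-D3(BJ)/def2-SVP in the gas phase. The blind forecast of 27.0 kcal/mol for the barrier in electronic energy above the reactant at its lowest located minimum at ωB97M-V/def2-TZVP//B3LYP-D3(BJ)/def2-SVP in the gas phase came out 0.3 kcal/mol too low, which counts as a hit.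

Now we walk along the kinds of energy. Next on the board we write a barrier of 25.4 kcal/mol in electronic energy with zero-point energy above the reactant at its lowest located minimum at ωB97M-V/def2-TZVP//B3LYP-D3(BJ)/def2-SVP in the gas phase. For the enthalpy we have a barrier of 25.5 kcal/mol in enthalpy above the reactant at its lowest located minimum at ωB97M-V/def2-TZVP//B3LYP-D3(BJ)/def2-SVP in the gas phase. For the free energy we have a barrier of 24.7 kcal/mol in free energy (harmonic, 1 atm) above the reactant at its lowest located minimum at ωB97M-V/def2-TZVP//B3LYP-D3(BJ)/def2-SVP in the gas phase. Turning to the low modes, we write a barrier of 25.1 kcal/mol in free energy (low modes after Grimme, 1 atm) above the reactant at its lowest located minimum at ωB97M-V/def2-TZVP//B3LYP-D3(BJ)/def2-SVP in the gas phase. The standard state of a free energy for dissolved molecules is the reference concentration at which each species is counted, a mole per litre. On that footing we write a barrier of 24.7 kcal/mol in free energy (harmonic, 1 M) above the reactant at its lowest located minimum at ωB97M-V/def2-TZVP//B3LYP-D3(BJ)/def2-SVP in the gas phase and a barrier of 25.1 kcal/mol in free energy (low modes after Grimme, 1 M) above the reactant at its lowest located minimum at ωB97M-V/def2-TZVP//B3LYP-D3(BJ)/def2-SVP in the gas phase.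

Now we keep the structures and change the method: with the saddle point and the minima on both sides kept as optimised at B3LYP-D3(BJ)/def2-SVP, the barrier in electronic energy above the reactant at its lowest located minimum in the gas phase comes to 24.1 kcal/mol at B3LYP-D3(BJ)/def2-SVP, 24.1 kcal/mol at B3LYP/6-31G(d), 28.5 kcal/mol at ωB97X-D/6-311+G(d,p), 27.3 kcal/mol at ωB97X-D/def2-TZVP and 27.3 kcal/mol at ωB97M-V/def2-TZVP. Taking the methods one at a time, set against B3LYP-D3(BJ)/def2-SVP, B3LYP/6-31G(d)//B3LYP-D3(BJ)/def2-SVP moves the barrier, counted from the reactant at its lowest located minimum, by 0.0 kcal/mol, which counts as about the same, both in electronic energy in the gas phase. Next, set against B3LYP-D3(BJ)/def2-SVP, ωB97X-D/6-311+G(d,p)//B3LYP-D3(BJ)/def2-SVP raises the barrier, counted from the reactant at its lowest located minimum, by 4.4 kcal/mol, both in electronic energy in the gas phase. Then, set against B3LYP-D3(BJ)/def2-SVP, ωB97X-D/def2-TZVP//B3LYP-D3(BJ)/def2-SVP raises the barrier, counted from the reactant at its lowest located minimum, by 3.3 kcal/mol, both in electronic energy in the gas phase.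

Where does the step lead? The path has a reaction energy of -5.1 kcal/mol in electronic energy between the minima at the two ends of the path at ωB97M-V/def2-TZVP//B3LYP-D3(BJ)/def2-SVP in the gas phase. We note a reaction energy of -10.2 kcal/mol in electronic energy between the minima at the two ends of the path at B3LYP-D3(BJ)/def2-SVP in the gas phase. The step shows a reaction energy of -4.6 kcal/mol in electronic energy between the separate, relaxed molecules of the two sides at ωB97M-V/def2-TZVP//B3LYP-D3(BJ)/def2-SVP in the gas phase. The blind forecast of 4.0 kcal/mol for the reaction energy in electronic energy between the separate, relaxed molecules of the two sides at ωB97M-V/def2-TZVP//B3LYP-D3(BJ)/def2-SVP in the gas phase came out 8.6 kcal/mol too high.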